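`[N-:2]=[N+:3]=[O:6].C[C:5](Oc1ccccc1)=[CH2:1]`

The bonds to be made, O6-C1 and N2-C5, and the double bonds to be reduced, C1-C5 and O6-N3, stand in this reaction: `[N-:2]=[N+:3]=[O:6].C[C:5](Oc1ccccc1)=[CH2:1]>>C[C@:5]1(Oc2ccccc2)[N:2]=[N:3][O:6][CH2:1]1`. As drawn, from left to right, this step is a 1,3-dipolar cycloaddition of nitrous oxide to an alkene. The left side holds two molecules. Nitrous oxide, `[N-:2]=[N+:3]=[O:6]`, is a chain of three atoms in which N3, with a formal positive charge, stands in the middle, double-bonded to O6 and to N2, and N2 carries a formal negative charge. The alkene, `C[C:5](Oc1ccccc1)=[CH2:1]`, has a methylene end at C1; its other alkene carbon, C5, carries a methyl group and a phenoxy group, attached through the ether oxygen. The right side holds one molecule, `C[C@:5]1(Oc2ccccc2)[N:2]=[N:3][O:6][CH2:1]1`, a neutral five-membered ring of C1, C5, N2, N3 and O6, with one double bond, between the two nitrogens. O6-C1 forms at the methylene end of the alkene, and N2-C5 forms at the carbon bearing the methyl and phenoxy groups. C1-C5 drops to a single bond, and O6-N3 drops to a single bond. No bond is drawn as gone. C5 now bears four different groups, the methyl group, the phenoxy oxygen, N2 and C1, and the product is drawn with one configuration at that centre. The comparison is of electronic energies in the gas phase; each reaction energy is taken between the separate, relaxed molecules of the two sides; one set of geometries, optimised at B3LYP-D3(BJ)/def2-SVP, serves both levels. At B3LYP-D3(BJ)/def2-SVP this step's reaction energy is -5.3 kcal/mol; at B3LYP-D3(BJ)/def2-TZVP it is -1.0 kcal/mol; that is a shift of +4.3 kcal/mol. Among the 152 steps counted for this class, the median shift is +4.0 kcal/mol, with eight of ten between +3.4 kcal/mol and +4.7 kcal/mol; among those counted, this step lies inside that span. For a further step of this class, the reaction energy at B3LYP-D3(BJ)/def2-TZVP is estimated as the one at B3LYP-D3(BJ)/def2-SVP plus 4.0 kcal/mol, usually to within 0.7 kcal/mol, that span's farthest reach from its median; that margin is on the change of level alone. Applied to this step, the rule turns -5.3 kcal/mol into -1.3 kcal/mol (plus 4.0 kcal/mol); the value computed at B3LYP-D3(BJ)/def2-TZVP is -1.0 kcal/mol; the two values lie 0.3 kcal/mol apart, inside the margin.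

How often such an estimate holds was counted on some computed cases of the class; for further cases it may hold less often.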